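The bonds to be made and broken are read from the labelled reaction: `CO[C:2](=[O:3])[CH-:9][N+:8]#[C:6]C(F)(F)F>>CO[c:2]1[o:3][c:6](C(F)(F)F)[n:8][cH:9]1`. The step drawn here, read from left to right, is a ring closure of a C-acyl nitrile ylide to an oxazole. On the product side one new bond stands, C6-O3, and no bond is gone outright. The reactant is an open chain with two formal charges: C9 carries the negative charge and one hydrogen, and N8, bonded to C9, carries the positive charge. C9 is also bonded to C2, the carbonyl carbon of a methyl ester, and O3 is the carbonyl oxygen of that ester. N8 is joined by a triple bond to C6, which bears a trifluoromethyl group. The product is neutral, an oxazole whose five-membered ring runs C2, O3, C6, N8, C9 and back to C2, with the methoxy group of the former ester on C2. C2-O3 drops to a single bond. C9-C2 rises to a double bond. C6-N8, a triple bond in the reactant, is drawn as a ring double bond in the product, with the ring written in alternating bonds. All energies are electronic energies in the gas phase; each reaction energy is taken between the reactant and the product, each at its lowest located minimum; the two levels differ in how the energy is computed, not in the structures: the geometries are those of B3LYP-D3(BJ)/def2-SVP. At B3LYP-D3(BJ)/def2-SVP this step's reaction energy is -23.7 kcal/mol; at ωB97M-V/def2-TZVP it is -29.8 kcal/mol: the reaction energy shifts by -6.1 kcal/mol. For this class (54 counted steps), the median shift is -7.9 kcal/mol and eight of ten fall between -8.7 kcal/mol and -6.6 kcal/mol; this step, one of those counted, lies over that span. For a further step in this class, the reaction energy at ωB97M-V/def2-TZVP is estimated as the one at B3LYP-D3(BJ)/def2-SVP less 7.9 kcal/mol; 1.3 kcal/mol is the margin, that span's farthest reach from its median; it is the shift's spread that the margin measures: how near either level comes to the true value is another matter. Applied to this step, the rule turns -23.7 kcal/mol into -31.6 kcal/mol (less 7.9 kcal/mol), against -29.8 kcal/mol at ωB97M-V/def2-TZVP, a gap of 1.8 kcal/mol, outside the margin; taken over unchanged, the value at B3LYP-D3(BJ)/def2-SVP would lie 6.1 kcal/mol from the one at ωB97M-V/def2-TZVP.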